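`N/[CH:6]=[C:5](/O)[N:9]=[CH2:4]`

Question: what does replacing the methyl group on C6 by an amino group do to the barrier of this four-atom ring closure, and what does each transition state look like?

Begin with the structures as drawn. The amino member is `N/[CH:6]=[C:5](/O)[N:9]=[CH2:4]`, and its product is `N[C@H:6]1[CH2:4][N:9]=[C:5]1O`. The methyl member is `C/[CH:6]=[C:5](/O)[N:9]=[CH2:4]`, and its product is `C[C@H:6]1[CH2:4][N:9]=[C:5]1O`. In both reactants a chain of four atoms runs C6, C5, N9, C4. C5 bears a hydroxy group, and C4 is a methylene end. The varied group stands directly on C6, an atom that takes part in the new bond. In both members C6-C4 forms, and the reacting atoms make a ring of four. In the drawn structures C5-C6 drops to a single bond, C5-N9 rises to a double bond, and C4-N9 drops to a single bond.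

From the structures alone a forecaster reasoned as follows. The forecaster pictured the amino group as a lone-pair donor that would make C6 a nucleophilic carbon (a mistake, since an amino group on C6 donates to the far carbon of the double bond, C5), while C4 should be the electrophilic one. It reasoned that the transition state of the amino member would carry charge separation and that the donor would stabilise it. The methyl group was thought to give only weak donation, so its transition state should depend on plain orbital overlap in the small ring. The forecaster argued that the amino group would also stabilise the open reactant by conjugation, and that this conjugation should be lost in the product. It judged that the first effect should outweigh the second, so the amino member was expected to close with the lesser effort, by a moderate margin.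

Now the energies are needed, and energies are given in electronic energy at B3LYP-D3/TZVP in the gas phase, unless something else is named, and a barrier is counted from the reactant as the data set optimised it on its own. The energies are the RGD1 data set's own, at B3LYP-D3/TZVP; the set assigned each saddle point to its reaction with a trained classifier and reports no path followed from any of them at a DFT level; bond orders and charges are ours, at B3LYP-D3(BJ)/def2-SVP on the data set's geometries. For the two members the calculation finds that the barrier in electronic energy at B3LYP-D3/TZVP in the gas phase (above the reactant as the data set optimised it on its own) of the amino member lies 7.7 kcal/mol above that of the methyl member. On the two barriers side by side: the blind forecast that the amino member would have the lower barrier does not hold: the barrier in electronic energy at B3LYP-D3/TZVP in the gas phase (above the reactant as the data set optimised it on its own) for the amino member, 47.8 kcal/mol, is higher than that for the methyl member, 40.1 kcal/mol. On the size of the gap: the blind forecast of 3.0 kcal/mol for the gap by which the amino member would lie below the other, both barriers taken in electronic energy at B3LYP-D3/TZVP in the gas phase (above the reactant as the data set optimised it on its own), came out 10.7 kcal/mol too large.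

Next, the transition states. The varied group stands on C6. The bond to ask about is C6-C4. For what follows, the bond orders are of Wiberg's kind, in the IAO basis, at B3LYP-D3(BJ)/def2-SVP on the data set's geometries. According to the calculation, the share of its change in bond order that C6-C4 has made at the transition state of the methyl member, 51%, and that at the transition state of the amino member, 53%, are about the same. On the position of the saddle point, the calculation finds that the transition state is central in both members. What remains is the product side, where the calculation finds that the reaction energy in electronic energy at B3LYP-D3/TZVP in the gas phase (between the molecules of the two sides, each as the data set optimised it on its own) for the amino member, 3.9 kcal/mol, is higher than that for the methyl member, -0.6 kcal/mol.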